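The bonds that have to be made and broken are named by the atom labels of the reaction `C[C:1]([O:3][CH2:7][CH3:6])=[O:5]>>[CH2:6]=[CH2:7].C[C:1](=[O:3])[OH:5]`. As drawn, from left to right, this step is an ester pyrolysis (syn elimination of an acid from a carboxylic or carbonic ester). The reactant `[CH3:6][CH2:7][O:3][C:1](C)=[O:5]` is ethyl acetate, an open-chain ester, and the products are ethene, `[CH2:6]=[CH2:7]`, and acetic acid, `C[C:1](=[O:3])[OH:5]`. One new bond forms, H6-O5, between a hydrogen of the ethyl group and the carbonyl oxygen of the ester. Two bonds break: H6-C6, which takes that hydrogen from the methyl end of the ethyl group, and C7-O3, which severs the ethyl group from the ester oxygen. Three other bonds keep their atoms joined and change in order. C6-C7, a single bond in the reactant, rises to a double bond in ethene. O3-C1, the single bond between the ester oxygen and the acyl carbon, rises to a double bond, and C1-O5, the double bond of the carbonyl group, drops to a single bond. The two oxygens thereby trade roles: O3 starts as the bridging oxygen between C1 and C7 and ends as the carbonyl oxygen of the acid, while O5 starts as the carbonyl oxygen and ends as the hydroxyl oxygen carrying the former H6. What the reacting atoms bear beyond these bonds is read from the drawn structures. C1 carries a methyl group, which stays on it through the step and becomes the methyl group of the acid. C7 is a methylene carbon with two hydrogens, bound to O3 and C6. C6 is a methyl carbon with three hydrogens, H6 among them. The other two hydrogens on C6 and the two on C7 stay in place and become the four hydrogens of ethene. Neither carbon of the ethyl group carries any substituent other than hydrogen. The six atoms O5, C1, O3, C7, C6 and H6 are the reacting atoms, and at the saddle point they form a ring of six atoms, with each of the six changing bonds joining two neighbours in it. Energies are electronic, at B3LYP-D3(BJ)/def2-SVP in the gas phase, counted from the minimum at the reactant end of the path; how far a bond has come means the share made of its change in Wiberg bond order between the path's two ends. The step has a barrier of 48.8 kcal/mol and a reaction energy of +16.5 kcal/mol. The saddle point has H6-O5 at 1.28 Å (bond order 0.39), H6-C6 at 1.35 Å (bond order 0.44) and C7-O3 at 1.97 Å (bond order 0.38). The 54 steps of its class, computed alike, have a median of 53% for how far the three forming and breaking bonds have come at the saddle point, and eight of ten lie between 50% and 55%; here it is 54% on the mean: this step lies at the upper edge of that span. These steps split at their median reaction energy, +9.6 kcal/mol: the less uphill half has its saddle points at a median of 52%, the other half at 54%: in this class the two halves do not part clearly; this step is of the more uphill half. Three classes computed alike, in the order of their median reaction energies, each with that median and with the median of how far the bonds have come at its saddle points: 123 steps of the kind a 1,3-dipolar cycloaddition of an azomethine ylide to an alkyne: -67.2 kcal/mol, 21%; 299 steps of the kind a 1,3-dipolar cycloaddition of a sulfine (a thiocarbonyl oxide) to an alkene: -30.6 kcal/mol, 37%; this step's own class, 54 steps: +9.6 kcal/mol, 53%. At the more reliable ωB97M-V/def2-TZVP the median reaction energy for the 1,3-dipolar cycloaddition of a sulfine to an alkene would be about -27 kcal/mol in place of -30.6 kcal/mol.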